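`CC(C)O/[CH:5]=[CH:2]\[CH2:7][O:6][C:8]#[N:4]>>CC(C)O[C@@H:5]([CH:2]=[CH2:7])[N:4]=[C:8]=[O:6]`

`C1CCC(/[CH:5]=[CH:2]\[CH2:7][O:6][C:8]#[N:4])C1>>C1CCC([C@@H:5]([N:4]=[C:8]=[O:6])[CH:2]=[CH2:7])C1`

The two reactions drawn here belong to one class: read from left to right, each is a [3,3]-sigmatropic rearrangement of an allylic cyanate or thiocyanate to an isocyanate or isothiocyanate.

The working part is the same in the isopropoxy member and the cyclopentyl member: a chain of six atoms, C5, C2, C7, O6, C8 and N4. C5 and C2 are joined by a carbon-carbon double bond, C7 is a methylene carbon, and O6 ties that methylene to the cyano group, made up of C8 and N4. Each reaction makes one new bond and breaks one: N4-C5 forms and O6-C7 breaks. The other bonds of the chain change in the same step: C2-C5 drops to a single bond, C7-C2 rises to a double bond, C8-O6 rises to a double bond, and the triple bond N4-C8 becomes a double bond.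

The one thing changed is the group on C5. In the isopropoxy member that atom carries an isopropyl group through an oxygen atom; in the cyclopentyl member it carries a saturated ring of five carbons, joined through a ring carbon. Either way the group sits directly on an atom that gains a bond. In each product C5 holds that group, one hydrogen, the isocyanate nitrogen N4 and a vinyl group made up of C2 and C7.

Every barrier below is computed at B3LYP-D3(BJ)/def2-SVP in the gas phase; two barriers that lie 1.0 kcal/mol or less apart count as too close to call; the zero of both barriers is the reactant at its lowest located minimum; the geometries come from B3LYP-D3(BJ)/def2-SVP for both kinds of energy, the harmonic frequencies from the same level; the zero-point-corrected energy is the electronic energy plus the zero-point energy of the harmonic vibrations.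

For the isopropoxy member the barrier in electronic energy is 9.3 kcal/mol, for the cyclopentyl member it is 15.0 kcal/mol; the isopropoxy member's is the lower by 5.7 kcal/mol.

The isopropoxy member's barrier stands at 8.1 kcal/mol and the cyclopentyl member's at 13.6 kcal/mol in the zero-point-corrected energy, a gap of 5.5 kcal/mol with the isopropoxy member as the lower.

The change from electronic energy to the zero-point-corrected energy moves the isopropoxy member's barrier by -1.2 kcal/mol and the cyclopentyl member's by -1.4 kcal/mol; the cyclopentyl member's barrier less the isopropoxy member's makes a gap of +5.7 kcal/mol before the change and of +5.5 kcal/mol after, a move of 0.2 kcal/mol.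

For the 206 pairs counted in this class, which 148 reactions make up, a barrier's move has a median size of 1.1 kcal/mol, a gap's move one of 0.2 kcal/mol, and eight of ten gaps move by no more than 0.3 kcal/mol; the order that is called in electronic energy, in 141 pairs, stands in the zero-point-corrected energy in 138, is turned round in none and is too close to call in 3; the count takes in this pair too.

Where a further pair of the class comes in, take the gap in electronic energy as the estimate of the gap in the zero-point-corrected energy, usually to within 0.3 kcal/mol; a single barrier is another matter: its median move, 1.1 kcal/mol, is at least twice the gap's, 0.2 kcal/mol; the 0.3 kcal/mol comes from the spread of the gaps' moves and says nothing of the error of the harmonic treatment.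

Worked on this pair: a move of 0.2 kcal/mol, within the allowance of 0.3 kcal/mol; the isopropoxy member has the lower barrier in electronic energy and in the zero-point-corrected energy alike: the order holds.

How often such an estimate holds was counted on some computed cases of the class; for further cases it may hold less often.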